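`CN(C)C1C[N:2]([CH2:8][NH2:6])C1`

C8-H8 and C8-N2 have to break and N2-H8 has to form in the reaction `CN(C)C1C[N:2]([CH2:8][NH2:6])C1>>[NH2+:6]=[CH-:8].CN(C)C1C[NH:2]C1`. C8-N6 rises to a double bond. H8 moves from C8 to N2, and the link between C8 and N2 is lost.

The reactant is built on a four-membered ring of three carbons and one nitrogen. A dimethylamino group stands on the ring carbon across from the ring nitrogen. That ring nitrogen is N2, and it bears a side chain of one carbon, C8, which holds two hydrogens, one of them H8, and an amino group whose nitrogen is N6. N2 thus carries three carbons and no hydrogen.

Two species stand on the right of the arrow. One is the ring again, `CN(C)C1C[NH:2]C1`, where N2 bears the former H8 in place of the side chain. The other is `[CH-:8]=[NH2+:6]`, the fragment of C8 and N6, drawn with a formal negative charge on C8 and a formal positive charge on N6. C8 keeps one hydrogen and N6 keeps two.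

At the transition state, N2, C8 and H8 form a ring of three atoms, and C8-N6 lies outside it. Three distances carry the story: N2-H8, C8-H8 and C8-N2. Unless something else is named, an energy here is an electronic energy at B3LYP-D3(BJ)/def2-SVP in the gas phase, and a barrier is counted from the minimum at the reactant end of the path. For the bonds, the bond orders are of Wiberg's kind, in the IAO basis. The place to look at is H8, with its distances to N2 and C8, and then the length of C8-N2. 2% into the stretch of the path in which the bonds change, the electronic energy at B3LYP-D3(BJ)/def2-SVP in the gas phase stands at 22.3 kcal/mol above the minimum at the reactant end of the path; N2-H8 is 2.25 Å long (bond order 0.00), C8-H8 is 1.09 Å long (0.95), C8-N2 is 1.78 Å long (0.82).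

The next place to look at is the transition state, with the same three atoms in view. Where does it lie? The transition state lies at 41% of the stretch of the path in which the bonds change. 41% into the stretch of the path in which the bonds change, the electronic energy at B3LYP-D3(BJ)/def2-SVP in the gas phase stands at 67.3 kcal/mol above the minimum at the reactant end of the path; N2-H8 is 1.38 Å long (bond order 0.31), C8-H8 is 1.21 Å long (0.62), C8-N2 is 2.27 Å long (0.49). At 41% of that stretch the path is not yet at its end: the energy there lies 17.0 kcal/mol above the minimum at the product end of the path. The calculation gives a 50.3 kcal/mol reaction energy in electronic energy between the minima at the two ends of the path at B3LYP-D3(BJ)/def2-SVP in the gas phase.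

How high is the step? In the calculation it has a barrier in electronic energy above the minimum at the reactant end of the path at B3LYP-D3(BJ)/def2-SVP in the gas phase that comes to 67.3 kcal/mol. Beside it stands a barrier in electronic energy above the minimum at the reactant end of the path at ωB97M-V/def2-TZVP//B3LYP-D3(BJ)/def2-SVP in the gas phase that comes to 73.6 kcal/mol.

How far have the bond changes come at this saddle point? Judged by how far the bond changes have come, the transition state is early.

Do the bonds change together or one after the other? Three marks along the stretch speak to this. C8-N2 reaches half of its change at 41% of the stretch of the path in which the bonds change, N2-H8 reaches half of its change at 44% of that stretch, and C8-H8 reaches half of its change at 44% of that stretch. The same question can be put at the transition state itself, to C8-N2 against the two bonds to H8. C8-N2 is further along than N2-H8 at the transition state, and at the transition state, C8-N2 is further along than C8-H8.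

Does the path make a stop on the way, or does it run straight through? The path runs in one stage.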